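Notes to self on `C[CH2:7][C:1][N:9](C)C>>C/[CH:7]=[CH:1]\[N:9](C)C`: C1 carries a dimethylamino group through N9, and next door C7 carries a methyl group and two hydrogens, one of them H7. The step drawn here, read from left to right, is a 1,2-shift of hydrogen in a singlet carbene. The left-hand molecule is an aminocarbene: C1 is the carbene carbon, bears no hydrogen, and has an ethyl chain on it, with C7 as the chain's inner carbon. The right-hand molecule is an enamine, a carbon-carbon double bond with the dimethylamino group on one end and the methyl group on the other. New on the product side is the C1-H7 bond; gone is the C7-H7 bond. C7-C1, drawn single on the left, rises to a double bond. C1 now holds one hydrogen, the former H7, and C7 keeps one of its two. The double bond is drawn with the methyl group and N9 on the same side. Neither molecule carries a formal charge. In this class one molecule becomes another; both reaction energies are taken between the reactant and the product, each at its lowest located minimum, the reactant side's energy being taken off the product side's; everything here is at B3LYP-D3(BJ)/def2-SVP in the gas phase, the geometries and harmonic frequencies too. This step's reaction energy: -31.9 kcal/mol in electronic energy, -31.5 kcal/mol with zero-point energy; the correction is +0.4 kcal/mol. The correction is a change in zero-point energy, the energy that every vibration keeps even at absolute zero: no molecule is gained or lost here, so the correction reflects stiffer or softer vibrations, not more or fewer of them. For the 14,077 computed steps of whatever class in which one molecule becomes another, the largest with 26 non-hydrogen atoms, around a median of 0.0 kcal/mol, four in five of the corrections lie from -0.9 kcal/mol to +1.8 kcal/mol; where no class is known, nothing is added to the electronic reaction energy; keep a margin of 1.8 kcal/mol. Narrowed to this class (117 counted steps) the median correction is +1.6 kcal/mol and four in five fall between +0.8 kcal/mol and +2.0 kcal/mol; this step lies under that range. The finer rule puts the reaction energy with zero-point energy of a further step of the class at its electronic reaction energy plus 1.6 kcal/mol, margin 0.8 kcal/mol (how far that range reaches from its median); it is the correction's spread that the margin measures: how accurate the reaction energy is at this level is another matter. Worked on this step, the rule by the count of molecules keeps -31.9 kcal/mol; computed: -31.5 kcal/mol; 0.4 kcal/mol apart, inside the count's margin of 1.8 kcal/mol. The class's rule, worked likewise: -31.9 kcal/mol plus 1.6 kcal/mol gives -30.3 kcal/mol, 1.2 kcal/mol from the computed -31.5 kcal/mol, outside the class's margin of 0.8 kcal/mol; the nearer estimate is the coarser one.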